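A: Start with what is drawn. The reactant is `Brc1ccc(/[CH:9]=[CH:1]/[CH2:2][O:6][CH:5]=[CH2:7])cc1`. C9 carries the bromophenyl ring and is doubly bonded to C1. C1 is joined to the methylene C2, and C2 hangs on the ether oxygen O6. On the other side of O6 sits a vinyl group, C5 and the terminal C7.

B: And the product?

A: `Brc1ccc([C@@H:9]([CH2:7][CH:5]=[O:6])[CH:1]=[CH2:2])cc1`. The bond C7-C9 forms and O6-C2 breaks. C5-O6 rises to a double bond, which gives the aldehyde. C2-C1 rises to a double bond, which gives the terminal vinyl group. C7-C5 drops to a single bond and C1-C9 drops to a single bond. C9 ends up as a stereocentre that still bears the aryl ring.

B: Six atoms take part. What shape do they adopt at the saddle point?

A: The reacting atoms form a ring of six atoms there, and on this path it is a boat.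

B: What would one say from the structures alone?

A: The forecaster reasoned that the aryl ring on C9 would stabilise the allyl fragment set free when the carbon-oxygen bond loosens. It also thought that making the new carbon-carbon bond would cost C9 its conjugation with the arene. The forecaster therefore expected the breaking bond to run in front of the forming one. It still expected a single event with no intermediate. For the height, the forecaster argued that a boat should suffer from eclipsing and poorer overlap than a chair, so that the barrier should lie above a usual chair value. As bond breaking was expected to go first while the product should be stabilised by its aldehyde, the forecaster judged that the transition state would be central.

B: Then walk the path. What conventions apply?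

A: For everything that comes now, the level is B3LYP-D3(BJ)/def2-SVP in the gas phase and the energies are given in electronic energy, unless something else is named; a barrier is counted from the minimum at the reactant end of the path. Also, by bond order is meant the Wiberg bond order in the IAO basis.

B: Where do the two sigma bonds stand on the reactant side of the summit?

A: Look at the ether bond and at the gap between the two carbon termini: at 24% of the stretch of the path in which the bonds change the electronic energy at B3LYP-D3(BJ)/def2-SVP in the gas phase is 27.1 kcal/mol above the minimum at the reactant end of the path, with C7-C9 at 2.62 Å (bond order 0.11), O6-C2 at 1.82 Å (0.59).

B: And where is the summit itself?

A: In the calculation the transition state comes at 42% of the stretch of the path in which the bonds change. Regarding its position, the blind forecast that the transition state would be central holds: judged by how far the bond changes have come, the transition state is central.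

B: How high is it?

A: The path tops out at a 30.5 kcal/mol barrier in electronic energy above the minimum at the reactant end of the path at B3LYP-D3(BJ)/def2-SVP in the gas phase. A single-point energy on the same geometries yields a 37.1 kcal/mol barrier in electronic energy above the minimum at the reactant end of the path at ωB97M-V/def2-TZVP//B3LYP-D3(BJ)/def2-SVP in the gas phase. The blind forecast of 33.0 kcal/mol for the barrier in electronic energy above the minimum at the reactant end of the path at B3LYP-D3(BJ)/def2-SVP in the gas phase was 2.5 kcal/mol too high.

B: Now the sequence of the two bonds.

A: Each has its own midpoint: O6-C2 reaches half of its change at 32% of the stretch of the path in which the bonds change, and C7-C9 reaches half of its change at 61% of that stretch. On that question, the blind forecast that O6-C2 would change before C7-C9 along the path holds: along the path C7-C9 lags behind O6-C2.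

B: Is there any pause between them?

A: The forecast that the path would run in one stage holds: along the path the bonds change in one stage.

B: Finish at the product end. What remains of the old bond, and how is the new one?

A: Look at the same two distances once again: at 99% of the stretch of the path in which the bonds change the electronic energy at B3LYP-D3(BJ)/def2-SVP in the gas phase is 5.9 kcal/mol above the minimum at the reactant end of the path, with C7-C9 at 1.71 Å (bond order 0.88), O6-C2 at 2.55 Å (0.02).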